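Let us put the two structures side by side, `N[C@H:3]([C:2](=O)O)[CH2:7][O:8]O` on the left and `N[C@@H:3]([O:8]O)[CH2:7][C:2](=O)O` on the right, and read what sits where. C3 is the stereocentre: it carries the amino group, the carboxylic acid carbon C2, and the methylene carbon C7. C7 in turn holds O8, and O8 is the inner oxygen of a hydroperoxide group. In the product the two substituents have traded places. The acid carbon C2 now hangs on C7, and the hydroperoxide oxygen O8 now hangs on C3, next to the amino group.

So we can write down the bookkeeping straight from the drawings. C3-C2 breaks and C7-O8 breaks. C7-C2 forms and C3-O8 forms. The bond between C3 and C7 stays as it is drawn, a single bond on both sides, and the reacting atoms C2, C3, C7 and O8 make a ring of four atoms at the transition state.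

What do we want to know? Where does the transition state lie on the way across? Do the four bonds change as one event, and does any of them trail the others? And how high is the top?

Two conventions for the board. For the energies, energies are given in electronic energy at B3LYP-D3(BJ)/def2-SVP in the gas phase, unless something else is named, and a barrier is counted from the minimum at the reactant end of the path. For everything about bonding, the bond orders are of Wiberg's kind, in the IAO basis.

We start at the reactant end and look at the two groups that are going to move, each still on its original carbon: at 1% of the stretch of the path in which the bonds change the electronic energy at B3LYP-D3(BJ)/def2-SVP in the gas phase is 20.5 kcal/mol above the minimum at the reactant end of the path, with C7-C2 at 2.42 Å (bond order 0.02), C3-O8 at 2.50 Å (0.03), C3-C2 at 1.81 Å (0.78), C7-O8 at 1.48 Å (0.92).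

Now the top of the path. For its position, the transition state comes at 39% of the stretch of the path in which the bonds change. Its height comes out as a barrier of 81.6 kcal/mol in electronic energy above the minimum at the reactant end of the path at B3LYP-D3(BJ)/def2-SVP in the gas phase. On the same geometries the second method gives a barrier of 84.8 kcal/mol in electronic energy above the minimum at the reactant end of the path at ωB97M-V/def2-TZVP//B3LYP-D3(BJ)/def2-SVP in the gas phase.

Next question: what is the character of the crossing? Here along the path the bonds change in one stage.

Beyond the top, the thing to watch is the hydroperoxide oxygen and its distance to each of the two carbons, alongside the acid carbon at its new home on the methylene: at 74% of the stretch of the path in which the bonds change the electronic energy at B3LYP-D3(BJ)/def2-SVP in the gas phase is 40.4 kcal/mol above the minimum at the reactant end of the path, with C7-C2 at 1.52 Å (bond order 0.93), C3-O8 at 2.17 Å (0.50), C3-C2 at 2.41 Å (0.02), C7-O8 at 2.44 Å (0.01).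

That leaves the question of sequence for the oxygen's new attachment, set against the migration of the acid carbon. The computed path settles it for this pair: along the path C3-O8 lags behind C7-C2.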